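What does the saddle point of this step look like, and how high does it lie? The step as drawn is `[CH:6]#[N+:9][S-:7].COC[C:4](c1ncco1)=[O:5]>>COC[C@:4]1(c2ncco2)[S:7][N:9]=[CH:6][O:5]1`. The step drawn here, read from left to right, is a 1,3-dipolar cycloaddition of a nitrile sulfide to a carbonyl group. Partner A is `[CH:6]#[N+:9][S-:7]`, which bears C6, S7 and N9, and partner B is `COC[C:4](=[O:5])c1ncco1`, which bears C4 and O5.

Start from the atoms. In partner A, C6 carries one hydrogen and is triple-bonded to N9, and N9 is joined to S7; N9 bears the formal plus charge and S7 the formal minus charge. In partner B, C4 is the carbonyl carbon, double-bonded to O5, and it also bears a methoxymethyl group and an oxazole ring. Two bonds must form, C6-O5 and S7-C4, so the two ends of partner A reach the two atoms of the carbonyl group. In the drawn product, C6-N9 is a double bond and O5-C4 a single bond, and S7, N9, C6, O5 and C4 all stand in the new ring. How long are the forming bonds at the saddle point? How far has each come? Is there an intermediate on the path? Which pair of frontier orbitals lies closer, and what does it cost to bend each partner into shape?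

The optimised saddle point has 1.98 Å for C6-O5 and 2.62 Å for S7-C4 at the transition state. The path ends with C6-O5 at 1.36 Å at the product end of the path and S7-C4 at 1.89 Å. The bond orders are of Wiberg's kind, in the IAO basis and the charges are IAO charges, at B3LYP-D3(BJ)/def2-SVP. On that measure, the bond order of C6-O5 at the transition state, 0.30, and that of S7-C4, 0.29, are about the same. C6-O5 has made 28% of its change in bond order at the transition state, and S7-C4 has made 30% of its change in bond order. The two multiple bonds show a C6-N9 bond order of 2.30 and an O5-C4 bond order of 1.52. The saddle point is early, and the path has a single stage.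

Turning to the frontier orbitals, the gap from the HOMO of partner B to the LUMO of partner A at B3LYP-D3(BJ)/def2-SVP, 6.2 eV, is larger than the gap from the HOMO of partner A to the LUMO of partner B at B3LYP-D3(BJ)/def2-SVP, 4.2 eV. Two of the atoms in the new bonds start with -0.07 e on S7 at the reactant end of the path and 0.35 e on C4, and the saddle point has 0.04 e on S7 at the transition state and 0.28 e on C4.

Only now do energies enter. Energies are given in electronic energy with zero-point energy at PBE0-D3(BJ)/def2-TZVP//B3LYP-D3(BJ)/def2-SVP in the gas phase, unless something else is named, and a barrier is counted from the complex of the two partners. Bending the partners into their saddle-point shapes has its price: the electronic distortion energy of partner A at B3LYP-D3(BJ)/def2-SVP in the gas phase, 16.7 kcal/mol, is larger than that of partner B, 7.0 kcal/mol. Against that cost stands an electronic interaction energy of -20.7 kcal/mol between the two distorted partners at the transition state at B3LYP-D3(BJ)/def2-SVP in the gas phase. The calculation gives a barrier of 8.3 kcal/mol in electronic energy with zero-point energy above the complex of the two partners at PBE0-D3(BJ)/def2-TZVP//B3LYP-D3(BJ)/def2-SVP in the gas phase. Beyond the saddle point, the step ends with a reaction energy in electronic energy with zero-point energy between the minima at the two ends of the path at PBE0-D3(BJ)/def2-TZVP//B3LYP-D3(BJ)/def2-SVP in the gas phase that comes to -32.8 kcal/mol.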